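What has to happen for this isocyanide to become a nitrile, and how high is the barrier?

Start with the drawing: `c1ccc(OC[CH2:2][N+:5]#[C-:9])cc1>>c1ccc(OC[CH2:2][C:9]#[N:5])cc1`. C2 is a methylene carbon. On one side it carries N5, and on the other side it carries a second methylene group, which is joined to the oxygen of a phenoxy group. That oxygen stands two bonds from C2. The phenyl ring has six carbons, and it appears unchanged on both sides of the arrow. N5 bears a formal positive charge, C9 bears a formal negative charge, and a triple bond joins the two. C9 has no other neighbour, so it is the terminal atom of the chain. The left-hand structure is therefore an isocyanide, attached to the chain through its nitrogen.

Now look at the right-hand structure. The chain is the same: the same two methylene groups, the same oxygen, the same ring. The difference lies at the end of the chain. C2 now carries C9, and N5 is the terminal atom. A triple bond joins these two atoms on both sides of the arrow, and the formal charges of the left-hand structure are absent on the right. The two-atom group is attached through nitrogen on the left and through carbon on the right. Both sides hold the same atoms and no second molecule appears, so this is an isomerisation. One bond forms and one breaks, both at C2: C2-C9 forms, and C2-N5 breaks. Your question is now about the pass between these two structures, and one saddle point joins them.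

No structure was relaxed in a solvent: each number there rests on single points at the gas-phase geometries and is set against the gas phase; energies are electronic, at B3LYP-D3(BJ)/def2-SVP, the barrier counted from the minimum at the reactant end of the path; 0.5 kcal/mol or less counts as about the same. The calculation finds a barrier of 43.3 kcal/mol in the gas phase. With the conductor-like model, acetonitrile raises the barrier by 1.2 kcal/mol; toluene raises it by 0.6 kcal/mol. With SMD, acetonitrile raises the barrier by 0.5 kcal/mol; toluene raises it by 0.1 kcal/mol: both count as about the same as in the gas phase. For acetonitrile SMD leaves the barrier 0.7 kcal/mol below the conductor-like model's, the larger of the two gaps between the models. The charges are IAO charges. The labelled atoms are the methylene carbon C2, the nitrogen N5 and the terminal carbon C9 of the isocyanide group as drawn, and at them C2-C9 forms and C2-N5 breaks. At the transition state the labelled atoms bear about as much charge, signs aside, as at the reactant end of the path. Take 100 steps computed alike whose labelled atoms bear about as much charge, signs aside, at the transition state: acetonitrile in the conductor-like model lowers the barrier in 47 of them, leaves it about the same in 35 and raises it in 18; this step is among the 18 with the higher barrier; in SMD acetonitrile leaves this step's barrier about the same.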